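I start from the bonds in `CC/[C:4](=[N:7]/[CH2:6][C:3](N)=O)[CH3:2]>>CC[C:4]([N:7]=[CH2:6])=[CH2:2].N[CH:3]=O`: C3-H2 has to form, while C2-H2 and C6-C3 have to break. H2 is bonded to C2, the methyl carbon on C4. C3 is the carbon of the amide group, and it is bonded to C6. So H2 passes from C2 to C3, and C3 leaves with its nitrogen and its oxygen. One molecule becomes two. Now the rest of the chain. C2-C4 rises to a double bond. C4-N7 drops to a single bond. C6-N7 rises to a double bond. That leaves me with `C=NC(=C)CC` and `NC=O`.

The saddle point of this step and the minima on both sides were optimised at B3LYP-D3(BJ)/def2-SVP. At the saddle point the reacting atoms form a ring of six atoms: C3, H2, C2, C4, N7 and C6. Every other level is a single point on those geometries.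

I have three open questions. What does the dispersion term do to the barrier? What does each other level do to it? How high is the barrier at each level?

I fix the convention now. Energies are given in electronic energy at B3LYP-D3(BJ)/def2-SVP in the gas phase, unless something else is named, and a barrier is counted from the minimum at the reactant end of the path.

I begin with the shifts. In the calculation, at B3LYP-D3(BJ)/def2-SVP, in electronic energy, the D3(BJ) dispersion term lowers the barrier, counted from the minimum at the reactant end of the path, by 2.4 kcal/mol. Now I swap the level, and set against B3LYP-D3(BJ)/def2-SVP, M06-2X/def2-TZVP//B3LYP-D3(BJ)/def2-SVP raises the barrier, counted from the minimum at the reactant end of the path, by 6.3 kcal/mol, both in electronic energy in the gas phase. I take the last level too: set against B3LYP-D3(BJ)/def2-SVP, ωB97M-V/def2-TZVP//B3LYP-D3(BJ)/def2-SVP raises the barrier, counted from the minimum at the reactant end of the path, by 7.5 kcal/mol, both in electronic energy in the gas phase.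

With the shifts settled, I write down the barriers in the same order. The calculation gives the step a 67.0 kcal/mol barrier in electronic energy above the minimum at the reactant end of the path at B3LYP-D3(BJ)/def2-SVP in the gas phase. For the next level I note a 69.4 kcal/mol barrier in electronic energy above the minimum at the reactant end of the path at B3LYP/def2-SVP//B3LYP-D3(BJ)/def2-SVP in the gas phase. The next single point brings a 73.3 kcal/mol barrier in electronic energy above the minimum at the reactant end of the path at M06-2X/def2-TZVP//B3LYP-D3(BJ)/def2-SVP in the gas phase. The last one brings a 74.5 kcal/mol barrier in electronic energy above the minimum at the reactant end of the path at ωB97M-V/def2-TZVP//B3LYP-D3(BJ)/def2-SVP in the gas phase.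

Now the other end of the path, where my two fragments stand. How far apart do the two ends lie? I begin again at the geometry's own level, with a 27.0 kcal/mol reaction energy in electronic energy between the minima at the two ends of the path at B3LYP-D3(BJ)/def2-SVP in the gas phase. Next I note a 27.1 kcal/mol reaction energy in electronic energy between the minima at the two ends of the path at B3LYP/def2-SVP//B3LYP-D3(BJ)/def2-SVP in the gas phase. Then comes a 29.3 kcal/mol reaction energy in electronic energy between the minima at the two ends of the path at M06-2X/def2-TZVP//B3LYP-D3(BJ)/def2-SVP in the gas phase. I close the list with a 29.6 kcal/mol reaction energy in electronic energy between the minima at the two ends of the path at ωB97M-V/def2-TZVP//B3LYP-D3(BJ)/def2-SVP in the gas phase.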